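`[F:1][C:3][F:4].CN(C)C(=O)C(C)(C)[C:7]#[CH:9]`

The question is which bonds change between the labelled atoms of this step, and how its computed barrier stands within its class. Read from the drawing, C3 carries two fluorines, F1 and F4, and has no hydrogen. C9 carries one hydrogen. C7 carries a carbon with two methyl groups, and the carbonyl carbon of the dimethylamide group is bonded to that same carbon. The reaction as drawn is `[F:1][C:3][F:4].CN(C)C(=O)C(C)(C)[C:7]#[CH:9]>>CN(C)C(=O)C(C)(C)[C:7]1=[CH:9][C@:3]1([F:1])[F:4]`. As drawn, from left to right, this step is an addition of a singlet carbene to an alkyne (a cyclopropene forms).

The carbene `[F:1][C:3][F:4]` has two bonds at C3, one to F1 and one to F4. In the alkyne `[CH:9]#[C:7]C(C)(C)C(=O)N(C)C`, a triple bond joins C7 to C9, and C9 is the terminal carbon. Two bonds form, C3-C9 and C3-C7, and C3 has four bonds in the product. C9-C7 is triple in the alkyne and double in the product `CN(C)C(=O)C(C)(C)C1=CC1(F)F`, a cyclopropene. Its ring has three members.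

A solvent model enters by single points alone, on the geometries optimised in the gas phase; the barriers told here are electronic energies, all at B3LYP-D3(BJ)/def2-SVP; every barrier is taken from the separated molecules. This step's barrier is 5.7 kcal/mol in the gas phase and 6.9 kcal/mol in a conductor-like polarizable continuum model of acetonitrile; that makes a shift of +1.2 kcal/mol. Among the steps counted for the class, 101 in all, the shift of the barrier has +1.3 kcal/mol as its median and +0.9 kcal/mol to +1.7 kcal/mol as the span of eight in ten; this step is one of the counted; it lies within that span. Turning to a further step of this class, add 1.3 kcal/mol to the value in the gas phase, and the result estimates that step's barrier in the conductor-like model of acetonitrile, the margin being 0.4 kcal/mol, the span's greatest distance from the median; no error of a continuum model is in that margin, only the spread of the shift. This step's barrier by the rule is 5.7 kcal/mol plus 1.3 kcal/mol, which is 7.0 kcal/mol; in the conductor-like model of acetonitrile the calculation finds 6.9 kcal/mol; the two lie 0.1 kcal/mol apart, inside the margin; had nothing been added, 1.2 kcal/mol would lie between the two. On the same geometries the more reliable ωB97M-V/def2-TZVP gives this step a gas-phase barrier of 13.1 kcal/mol.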